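The question is what the two molecules of the step `FC(F)(F)[C:10]#[N+:6][CH-:7][C:9]1=[C:1]([CH3:5])CCCC1>>FC(F)(F)/[CH:10]=[N:6]/[CH:7]=[C:9]1/CCCC[C:1]1=[CH2:5]` are, and which bonds are new on its product side and which are gone. The nitrile carbon C10 carries a trifluoromethyl group, and the methyl carbon C5 stands on the ring carbon C1, which is joined by a double bond to C9. The step drawn here, read from left to right, is a [1,6] shift of hydrogen from a methyl group, cis to the dipole on the far carbon of the vinyl group, to the nitrile carbon of a C-vinyl nitrile ylide, giving a 2-azatriene. The reactant `[CH3:5][C:1]1=[C:9]([CH-:7][N+:6]#[C:10]C(F)(F)F)CCCC1` is a nitrile ylide, drawn with a formal plus charge on N6 and a formal minus charge on C7, and C7 bears one hydrogen. Its ring has six members and holds one double bond. The product `[CH2:5]=[C:1]1CCCC/[C:9]1=[CH:7]/[N:6]=[CH:10]/C(F)(F)F` is an azatriene, drawn with no formal charges at all. The hydrogen that changes place is H5, one of the three on the methyl group. The new bond on the product side is H5-C10, and the bond that is gone is H5-C5. C10 then bears the former H5 beside the trifluoromethyl group, and its carbon-nitrogen triple bond is drawn as a double bond. C5-C1 rises to a double bond, which leaves C5 as a methylene end with two hydrogens, outside the ring. C9-C7 rises to a double bond, and C1-C9 drops to a single bond. In this class one molecule becomes another; a single level serves throughout, B3LYP-D3(BJ)/def2-SVP in the gas phase, for geometries and harmonic frequencies too; both reaction energies are taken between the reactant and the product, each at its lowest located minimum, the reactant side's energy being taken off the product side's; 298.15 K, every species an ideal gas at 1 atm; the entropy term means minus the temperature times the entropy of the product side less that of the reactant side, so lost entropy shows as a plus. The correction of this step is +1.4 kcal/mol: its reaction energy is -19.6 kcal/mol in electronic energy and -18.2 kcal/mol in free energy. By itself the entropy term is +1.2 kcal/mol: no molecule is gained or lost, so almost none of the free motion becomes vibration, or vibration free motion; what is left of the correction, +0.2 kcal/mol, is zero-point energy and thermal enthalpy. Over 17,607 computed steps of every class in which one molecule becomes another (up to 26 non-hydrogen atoms), the median correction is +0.1 kcal/mol, four in five from -1.6 kcal/mol to +3.1 kcal/mol; a step of an unknown class can go by the rule by the count of molecules: its electronic reaction energy alone, with a margin of 3.0 kcal/mol. Among 166 counted steps of this class the median correction is +2.2 kcal/mol; +1.3 kcal/mol to +3.2 kcal/mol holds four in five; this step lies inside that range. The reaction energy in free energy of a further step of this class is estimated as its electronic reaction energy plus 2.2 kcal/mol, the margin being 1.0 kcal/mol (how far that range reaches from its median: at least four in five of the counted steps stay within that margin); a margin here is on the correction alone, not on the reaction energy's own accuracy. On this step the rule by the count of molecules adds nothing: -19.6 kcal/mol against -18.2 kcal/mol computed, 1.4 kcal/mol apart, inside the count's margin of 3.0 kcal/mol. By the class's rule the estimate is -19.6 kcal/mol plus 2.2 kcal/mol, or -17.4 kcal/mol: a gap of 0.8 kcal/mol to the computed -18.2 kcal/mol, inside that rule's margin of 1.0 kcal/mol; on this step the class's rule is the closer of the two.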